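Question: for the rearrangement `C/[N:7]=[C:3](\C)[CH:9]([NH2:8])[CH2:5]C>>[H]/[N:8]=[CH:9]/[C:3](C)([NH:7]C)[CH2:5]C`, what would be foreseen from the structures alone, and what does the calculation give for the barrier, the two breaking bonds and the position of the saddle point?

The forecaster thought at once of an alkyl shift tied to the passage of a proton from one nitrogen to the other. The drawn structures show what has to happen. In `C[CH2:5][CH:9]([NH2:8])/[C:3](C)=[N:7]/C` the methylene carbon C5 of the ethyl group is bonded to C9, which carries the amino nitrogen N8. In `[H]/[N:8]=[CH:9]/[C:3](C)([CH2:5]C)[NH:7]C` C5 is bonded to C3. Hence C9-C5 breaks and C5-C3 forms. The proton H8 changes nitrogen as well: N8-H8 breaks and N7-H8 forms. C9-N8 rises to a double bond, and C3-N7 drops to a single bond.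

The forecaster reasoned that an alkyl group migrates easily only toward a strongly electron-deficient carbon, and it thought the neutral imine carbon to be nothing of the kind. It reasoned, mistakenly, that the lone pair of the amino nitrogen would give the carbon that is left only weak support; such a lone pair is in fact a strong π donor to an adjacent electron-deficient carbon. The proton was expected to have a long way between two nitrogens that are two carbons apart, so the motions should be poorly synchronised. A high barrier was therefore expected. The forecaster judged the step to be close to thermoneutral, since each side carries one imine and one amine. A central transition state was expected on that ground, with the migrating carbon about midway between its two partners. The proton transfer was expected to trail the heavy-atom motion slightly, so its old bond should be clearly stretched but short of complete transfer.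

Now the calculation, beginning with geometry. The reacting atoms form a ring of six atoms at the saddle point. For the carbon-carbon bond that is given up, the optimised structures show a C9-C5 distance of 1.55 Å at the reactant end of the path and a C9-C5 distance of 2.26 Å at the transition state. On this length, the forecast of 2.05 Å for C9-C5 is 0.21 Å shorter than the calculated value. The bond of the proton to its old nitrogen has an N8-H8 distance of 1.02 Å at the reactant end of the path and an N8-H8 distance of 1.09 Å at the transition state. The forecast of 1.30 Å for N8-H8 is 0.21 Å longer than the calculated value.

For the energy a convention is needed: the level is M06-2X/def2-TZVP//B3LYP-D3(BJ)/def2-SVP in the gas phase and the energies are given in electronic energy, unless something else is named; a barrier is counted from the minimum at the reactant end of the path. The climb comes out as a 58.7 kcal/mol barrier in electronic energy above the minimum at the reactant end of the path at M06-2X/def2-TZVP//B3LYP-D3(BJ)/def2-SVP in the gas phase. Concerning its height, the blind forecast of 50.0 kcal/mol for the barrier in electronic energy above the minimum at the reactant end of the path at M06-2X/def2-TZVP//B3LYP-D3(BJ)/def2-SVP in the gas phase lies 8.7 kcal/mol under the calculated value.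

There remains the question where on the path the saddle point lies. For this, bond orders are Wiberg bond orders in the IAO basis and charges are IAO charges, at B3LYP-D3(BJ)/def2-SVP. Bond by bond, C9-C5 has made 76% of its change in bond order at the transition state, while C5-C3 has made 55% of its change in bond order. On the proton's side, N8-H8 has made 23% of its change in bond order and N7-H8 has made 19% of its change in bond order. Over all four, the four forming and breaking bonds have made 43% of their change in bond order on average. As to the position, the blind forecast that the transition state would be central holds: the saddle point is central.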